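What can be trusted before any calculation? Only the drawing: `CO[C:3](=O)[C@@:4]1(C)[CH:5]=[CH:6][C:8](c2ncco2)=[CH:1]1>>CO[C:3](=O)[C@@H:5]1[C:4](C)=[CH:1][C:8](c2ncco2)=[CH:6]1`. In the reactant, C4 is a saturated carbon of a five-membered ring, and it carries a methyl group and the ester carbon C3. Its ring neighbours are C5 and C1, each bearing one hydrogen. The oxazolyl group sits on C8, which is bonded to neither C4 nor C5. As drawn, C3-C4 breaks and C3-C5 forms. The ring double bonds move with them: C4-C1 and C6-C8 rise to double bonds, while C5-C6 and C8-C1 drop to single bonds. The step drawn here, read from left to right, is a [1,5]-sigmatropic shift of an acyl group around a cyclopentadiene ring.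

What should such a shift cost? The forecaster pictured the carbonyl carbon bridging C4 and C5 during the transfer. It reasoned that the vacant pi orbital of the carbonyl group could interact with the ring pi system. The forecaster judged the oxazolyl and methyl groups to be spectators at the barrier. A barrier under that of a methyl shift and over that of a hydrogen shift was expected.

And which end should lie lower? The forecaster expected both ends to keep the ester on a saturated ring carbon and the oxazolyl group at an internal diene position. It reasoned that the methyl group would benefit from moving off a quaternary carbon onto an alkene carbon. The product was expected to be the more stable end.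

A number needs its terms stated first: unless something else is named, an energy here is an electronic energy at ωB97M-V/def2-TZVP on geometries from B3LYP-D3(BJ)/def2-SVP in the gas phase, and a barrier is counted from the minimum at the reactant end of the path. The transfer of C3 from C4 to C5 faces a barrier of 30.3 kcal/mol in electronic energy above the minimum at the reactant end of the path at ωB97M-V/def2-TZVP//B3LYP-D3(BJ)/def2-SVP in the gas phase. The blind forecast of 27.0 kcal/mol for the barrier in electronic energy above the minimum at the reactant end of the path at ωB97M-V/def2-TZVP//B3LYP-D3(BJ)/def2-SVP in the gas phase was 3.3 kcal/mol too low.

Does that figure depend on the kind of energy quoted? Zero-point energy comes first, with a barrier of 29.0 kcal/mol in electronic energy with zero-point energy above the minimum at the reactant end of the path at ωB97M-V/def2-TZVP//B3LYP-D3(BJ)/def2-SVP in the gas phase. Enthalpy gives a barrier of 28.8 kcal/mol in enthalpy above the minimum at the reactant end of the path at ωB97M-V/def2-TZVP//B3LYP-D3(BJ)/def2-SVP in the gas phase. The harmonic entropy then enters, and the calculation has a barrier of 30.3 kcal/mol in free energy (harmonic, 1 atm) above the minimum at the reactant end of the path at ωB97M-V/def2-TZVP//B3LYP-D3(BJ)/def2-SVP in the gas phase.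

How far can the soft vibrations be trusted in that harmonic figure? The treatment after Grimme places each vibration's entropy between that of a harmonic oscillator and that of a free rotor, the softer vibrations closer to the rotor, while zero-point energy and enthalpy stay harmonic. That treatment yields a barrier of 29.5 kcal/mol in free energy (low modes after Grimme, 1 atm) above the minimum at the reactant end of the path at ωB97M-V/def2-TZVP//B3LYP-D3(BJ)/def2-SVP in the gas phase. The remaining question is the standard state, and here the calculation has a barrier of 29.5 kcal/mol in free energy (low modes after Grimme, 1 M) above the minimum at the reactant end of the path at ωB97M-V/def2-TZVP//B3LYP-D3(BJ)/def2-SVP in the gas phase.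

Where does the step lead? The geometry level shows a -4.5 kcal/mol reaction energy in electronic energy between the minima at the two ends of the path at B3LYP-D3(BJ)/def2-SVP in the gas phase. The reaction has a -3.5 kcal/mol reaction energy in electronic energy between the minima at the two ends of the path at ωB97M-V/def2-TZVP//B3LYP-D3(BJ)/def2-SVP in the gas phase. The blind forecast of -3.0 kcal/mol for the reaction energy in electronic energy between the minima at the two ends of the path at ωB97M-V/def2-TZVP//B3LYP-D3(BJ)/def2-SVP in the gas phase was 0.5 kcal/mol too high, which counts as a hit.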